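I begin with the drawing. `C(C)(/C(C(=O)Nc1sc2c(CCCC2)c1C#N)=C\c1cccc[c:3]1[O-:2])=O.[CH3:5][Cl:1]>>c1ccc([c:3]([O:2][CH3:5])c1)/C=C(/C(Nc1sc2CCCCc2c1C#N)=O)C(=O)C.[Cl-:1]`

O2 carries the negative charge of the substrate. Its one neighbour is C3, a carbon of a benzene ring. The ring carbon next to C3 bears an alkene carbon, and the other alkene carbon holds an acetyl group and an amide. The amide nitrogen is bonded to a thiophene with a cyano group on it, and that thiophene shares an edge with a saturated six-membered ring. C5 is a methyl carbon. Its neighbours are three hydrogens and Cl1, and nothing else.

As drawn, the step is a halide displacement at carbon by an aryloxide.

I list the changes. O2-C5 forms. C5-Cl1 breaks. Both changes sit at C5. C3-O2 is drawn as a single bond on both sides.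

Now my questions. How long are O2-C5 and C5-Cl1 in the transition state? Does C5 stand on the line between O2 and Cl1? How much bond does each of the two carry there? Does anything show at C3-O2? Which partner gives electrons? How large is the barrier?

I need a reference for the breaking bond. In the computed structures I find a C5-Cl1 length of 1.80 Å at the start of the path. Next comes the saddle point. Its geometry shows lengths of 2.03 Å for O2-C5 and 2.21 Å for C5-Cl1 at the saddle. And the line? The three atoms stand with O2-C5-Cl1 at 174° in the transition structure. I need a reference for the new bond too. The product side has O2-C5 at 1.44 Å in the path's last minimum.

Lengths are one measure. Bond orders are the other. For these, charges and Wiberg bond orders stem from GFN2-xTB. I read an O2-C5 bond order of 0.36 in the transition state, beside a C5-Cl1 bond order of 0.51. The oxygen has its other bond as well. At C3 and O2 I find a C3-O2 bond order of 1.30.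

Now the electrons. Which partner gives them? The substrate has given up charge at the saddle point, and the chloromethane has taken up charge at the transition state.

One question remains, the height.

A neural network potential named OrbMol v2 provided both energies and geometries.

One note on the number I want: the measure is gas-phase electronic energy, from the partners' complex, unless said otherwise.

For this step, the calculation yields a barrier that comes to 16.5 kcal/mol. One initial conformer underlies the barrier. The potential mimics ωB97M-V with def2-TZVPD.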